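`[CH2:1]1[CH2:2][CH2:5][C@@H:6]([CH2:4][N:7]1S(=O)(=O)C)[O:3]c1ccc2c(nccc2c1)N`

How high is the barrier that holds this ring in its starting shape? In the drawing, a methylsulfonyl group sits on N7, and C6 bears O3, which links the ring through an oxygen bridge to an aminoisoquinoline: `[CH2:1]1[CH2:2][CH2:5][C@@H:6]([CH2:4][N:7]1S(=O)(=O)C)[O:3]c1ccc2c(nccc2c1)N`. The moving part is the ring itself, C1-C2-C5-C6-C4-N7, which joins up through the bond between C1 and N7. What happens here is a piperidine ring passing out of its chair. The chair is the one in which O3 on C6 is axial, and a chair with an axial group need not be the lower of the ring's two chairs. Both geometries and energies were computed with OrbMol v2, which is a neural network potential. A forecast was made from the drawing alone, ahead of any calculation.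

The forecaster began from cyclohexane and took its climb from chair to twist-boat as the template for this ring. N7, pulled on by the sulfonyl group, was judged to sit flattened, and torsions about N7-C1 and N7-C4 were reasoned to be softer than those about carbon-carbon bonds, which brought the saddle down a little. The sulfonyl group was also pictured as free to pivot out of the way while the ring distorted. The axial O3 was thought to suffer mild contacts with ring hydrogens that twisting would relieve, though the oxygen seemed too small for this to count for much. A weak electrostatic attraction between that oxygen and nearby hydrogens was then weighed, and its loss on twisting seemed to cancel part of the relief. The aminoisoquinoline group was taken to be remote, rotating along with no effect on the ring. On these grounds the forecaster placed both the barrier and the twist-boat somewhat below the cyclohexane values.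

Values are gas-phase electronic energy, measured from the starting minimum. The calculation finds a climb of 10.3 kcal/mol to the saddle point. One initial conformer underlies the barrier. Counted from the start, the final form is 4.2 kcal/mol higher, which leaves a return barrier of 6.1 kcal/mol. The ring sets out as a chair and finishes as a twist-boat. Two geometric readings trace the path. In the chair the total pucker of the ring is 0.54 Å, at the transition state 0.51 Å, in the twist-boat 0.74 Å. The total of the bond angles around N7 is about 360° in the chair, 356° at the transition state and about 360° in the twist-boat. The potential was built to copy ωB97M-V/def2-TZVPD. Set against the forecast, the guess for the barrier, 8.8 kcal/mol, proved 1.5 kcal/mol too low, and the guess of 4.2 kcal/mol for the end minus the start met the computed value. The step ends short of the inverted chair, which was not calculated.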